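How far, and in which direction, is a reaction energy corrected for a step like this one?

Look at which groups sit on the reacting atoms in `Cl[C:9]#[N+:1][O-:5].CC[C:4]#[C:3]C(=O)OC>>CC[c:4]1[o:5][n:1][c:9](Cl)[c:3]1C(=O)OC`. As drawn, from left to right, this step is a 1,3-dipolar cycloaddition of a nitrile oxide to an alkyne. The nitrile oxide, `[O-:5][N+:1]#[C:9]Cl`, carries a chlorine atom on C9, and C9 is triple-bonded to N1. N1 bears a formal positive charge, and O5, at the far end of the unit, bears a formal negative charge. The alkyne, `CC[C:4]#[C:3]C(=O)OC`, has its triple bond between C3 and C4: the methyl ester group stands on C3, with its carbonyl carbon bonded directly to that atom, and the ethyl group stands on C4. C9 and O5 are the two ends of the nitrile oxide unit, and C3 and C4 are the two ends of the triple bond, so each end of one molecule meets an end of the other. The product, `CC[c:4]1[o:5][n:1][c:9](Cl)[c:3]1C(=O)OC`, is a single molecule with a ring of five atoms. Two bonds are new on the product side. C9-C3 forms between the chlorine-bearing carbon and the ester-bearing carbon, and O5-C4 forms between the oxygen and the ethyl-bearing carbon. No link between two atoms is cut. The product side carries no formal charge on N1 or O5. Drawn as triple bonds on the reactant side, C9-N1 and C3-C4 are both ring bonds in the product.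

The class is one in which two molecules become one; both reaction energies are differences between the separate, relaxed molecules of the two sides, product side less reactant side; energies, geometries and harmonic frequencies alike come from B3LYP-D3(BJ)/def2-SVP, gas phase. This step's reaction energy: -96.2 kcal/mol in electronic energy, -91.7 kcal/mol with zero-point energy; the correction is +4.5 kcal/mol. Every vibration keeps some energy even at absolute zero, its zero-point energy; two molecules end as one, so free motion has turned into further vibrations, and the product side holds more zero-point energy. Leaving the class aside and counting all 22,029 computed steps in which two molecules become one, none larger than 28 non-hydrogen atoms, the median of the corrections is +4.5 kcal/mol and four in five fall between +3.4 kcal/mol and +5.6 kcal/mol; a step of an unknown class can go by this: add 4.5 kcal/mol to its electronic reaction energy, give or take 1.1 kcal/mol. That count is mostly of cycloadditions, though, and a whole class of any kind can lie outside its margin. +4.7 kcal/mol is the median correction of 231 counted steps of this one class; four in five of them lie from +3.9 kcal/mol to +5.1 kcal/mol; this step lies inside that range. The class's rule gives a further step's reaction energy with zero-point energy as its electronic reaction energy plus 4.7 kcal/mol, give or take 0.8 kcal/mol, that range's farthest reach from its median; a margin here is on the correction alone, not on the reaction energy's own accuracy. For this step the coarser estimate, -91.7 kcal/mol, meets the computed value to the tenth. With the class known, -96.2 kcal/mol plus 4.7 kcal/mol comes to -91.5 kcal/mol, which leaves 0.2 kcal/mol to the computed -91.7 kcal/mol, inside the class's margin of 0.8 kcal/mol; the nearer estimate is the coarser one.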